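Two four-membered rings are on the page, and I start with what is drawn. The methoxy member is `CO[C:5]1=[CH:4][C@@H:3](OC)[C:2]1=O`. The dimethylcarbamoyl member is `CO[C@H:3]1[CH:4]=[C:5](C(=O)N(C)C)[C:2]1=O`. In both, C2 is the ring carbonyl carbon. C3, bonded to it, carries a methoxy group and one hydrogen. C4 carries one hydrogen. C5 is the double-bond partner of C4, and it closes the ring back onto C2. That leaves C5 as the one place that varies: a methoxy group in one member, a dimethylcarbamoyl group in the other.

Now I commit to the bonds. C2-C3 breaks, and the ring opens. C2-C5 rises to a double bond. C4-C3 rises to a double bond. C5-C4 drops to a single bond. Each product is an open chain with a ketene at C2 and C5. The varied group therefore sits on a reacting atom, directly bonded to C2, an end of the breaking bond.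

What would that group do? The forecaster reasoned, mistakenly, that the methoxy group on C5 would push a lone pair through the ring double bond into the C2 carbonyl; the two groups are cross-conjugated, so that push goes to C4 instead. The forecaster expected that supposed push-pull arrangement to lower the energy of the reactant. It reasoned that the methoxy group would end up on the ketene carbon and do little good there. The forecaster thought the dimethylcarbamoyl group would be twisted in the reactant and gain little. It expected the amide carbonyl to conjugate with the forming ketene while the ring opened. The forecaster concluded that the dimethylcarbamoyl member should have the lower barrier and guessed a size for the gap.

What follows is electronic energy at ωB97M-V/def2-TZVP on geometries from B3LYP-D3(BJ)/def2-SVP in the gas phase wherever nothing else is named, with each barrier counted from the reactant at its lowest located minimum. On the direction of the effect, the blind forecast that the dimethylcarbamoyl member would have the lower barrier holds: the barrier in electronic energy above the reactant at its lowest located minimum at ωB97M-V/def2-TZVP//B3LYP-D3(BJ)/def2-SVP in the gas phase for the dimethylcarbamoyl member, 23.5 kcal/mol, is lower than that for the methoxy member, 30.3 kcal/mol. The blind forecast of 3.0 kcal/mol for the gap by which the dimethylcarbamoyl member would lie below the other, both barriers taken in electronic energy above the reactant at its lowest located minimum at ωB97M-V/def2-TZVP//B3LYP-D3(BJ)/def2-SVP in the gas phase, came out 3.8 kcal/mol too small. In the calculation, with only the group on C5 swapped, the barrier in electronic energy above the reactant at its lowest located minimum at ωB97M-V/def2-TZVP//B3LYP-D3(BJ)/def2-SVP in the gas phase of the methoxy member lies 6.8 kcal/mol above that of the dimethylcarbamoyl member.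

Next I go to the transition states, one member at a time. By bond order is meant the Wiberg bond order in the IAO basis, by charge the IAO charge, at B3LYP-D3(BJ)/def2-SVP. Where does each stand on the path? The transition state of the methoxy member is late. For the other member, the transition state of the dimethylcarbamoyl member is central.

Now the end of the step, the open ketene. The reaction energy in electronic energy between the separate, relaxed molecules of the two sides at ωB97M-V/def2-TZVP//B3LYP-D3(BJ)/def2-SVP in the gas phase for the methoxy member, 11.2 kcal/mol, is higher than that for the dimethylcarbamoyl member, -5.4 kcal/mol. I set a second pair of barriers beside the first: the barrier in electronic energy above the reactant at its lowest located minimum at B3LYP-D3(BJ)/def2-SVP in the gas phase for the methoxy member, 25.3 kcal/mol, is higher than that for the dimethylcarbamoyl member, 20.2 kcal/mol.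

Back to the transition state, and to the two atoms of the breaking bond. At C2, the atom beside the varied group, the charge on C2 at the transition state of the methoxy member, 0.27 e, is more negative than that at the transition state of the dimethylcarbamoyl member, 0.34 e. At C3, the other end, the charge on C3 at the transition state of the dimethylcarbamoyl member, 0.01 e, and that at the transition state of the methoxy member, 0.02 e, are about the same.

Does the charge on C2 at the transition state go along with the barrier here?

In this pair the lower barrier in electronic energy above the reactant at its lowest located minimum at ωB97M-V/def2-TZVP//B3LYP-D3(BJ)/def2-SVP in the gas phase goes with the more positive charge on C2 at the transition state.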